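`C[C:8]1(C)[C:3](=O)[C@H:6](C)[CH2:2]1`

The ketone carbon C3 has two neighbours in the ring: C8, which carries two methyl groups, and C6, which carries one methyl group and one hydrogen. The step as drawn is `C[C:8]1(C)[C:3](=O)[C@H:6](C)[CH2:2]1>>C[C:8](C)=[CH2:2].C[CH:6]=[C:3]=O`. The class of this step gathers steps that start from one molecule, drawn from two public data sets and recomputed at one level, in each of which, as here, two carbon-carbon bonds break and two carbon-carbon single bonds become double bonds. The sorting looks at the changing bonds and at which of them share an atom, at nothing beyond in the molecule; the members hold up to 10 non-hydrogen atoms. The starting molecule is a cyclobutanone, a ketone whose carbonyl carbon is part of a ring of four carbons. The fourth ring atom is C2, a methylene bonded to both C8 and C6, and it stands across the ring from C3. C6 is a stereocentre as drawn, and the one oxygen in the molecule sits on C3. The step cuts the ring into two molecules along two opposite sides. C8-C3 breaks, which separates the carbonyl carbon from the carbon with the two methyl groups. C6-C2 breaks on the opposite side of the ring, which separates the methylene from the other ring neighbour of C3. C8-C2 rises to a double bond. C6-C3 rises to a double bond. One product is isobutene, whose double bond joins the methylene C2 to C8 with its two methyl groups. The other is methylketene, in which C3 bears two double bonds, one to C6 and one to the oxygen, and C6 bears the methyl group and the hydrogen. The two barriers are taken from the minimum at the reactant end of the path; one level serves throughout, B3LYP-D3(BJ)/def2-SVP in the gas phase, for geometries and harmonic frequencies too; in this class one molecule passes through the saddle point. To the electronic barrier is added the change in zero-point energy, the energy that a molecule's vibrations keep even at absolute zero. In electronic energy the barrier is 50.2 kcal/mol, with zero-point energy 47.6 kcal/mol: this step's correction comes to -2.6 kcal/mol. -3.1 kcal/mol is the median correction over 63 of the class's steps, and -4.4 kcal/mol to -2.0 kcal/mol holds four in five of them; the step told here lies inside that range. An estimate for a further step of the class: its electronic barrier with 3.1 kcal/mol taken off, give or take 1.3 kcal/mol; at least four counted steps in five bear that out. 50.2 kcal/mol less 3.1 kcal/mol leaves 47.1 kcal/mol; computed: 47.6 kcal/mol; the gap, 0.5 kcal/mol, lies inside the margin.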